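We start at the reactant end of the path, with every bond still as drawn: `CC/[CH:3]=[N+:1](/C)[O-:9].CO/[CH:8]=[CH:5]/C#N>>CC[C@H:3]1[N:1](C)[O:9][C@H:5](C#N)[C@H:8]1OC`. As drawn, from left to right, this step is a 1,3-dipolar cycloaddition of a nitrone to an alkene.

Let us walk round the two partners on the board. On the left, C3 carries an ethyl group and a hydrogen and is double-bonded to N1. N1 carries a methyl group and the formal positive charge, and O9, bonded to N1, holds the formal negative charge. N1 stands between C3 and O9, so these three atoms make up the unit that adds across the alkene. On the right, C8 and C5 share the double bond; C8 carries the methoxy group and C5 the cyano group.

Now we connect the two. Two bonds form, C3-C8 and O9-C5. C3-N1 drops to a single bond, and C8-C5 drops to a single bond. The drawn product holds a five-membered ring. In that ring, C3 with its ethyl group is bonded to C8 with its methoxy group, C5 with its cyano group is bonded to O9, and N1 keeps its methyl group. The path we follow is the endo one, with the cyano group as the reference group.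

What we want from the calculation is the height of the saddle point and its place on the path. As we put numbers on the board, unless something else is named, barriers are counted from the complex of the two partners and given in electronic energy, in the gas phase, at B3LYP-D3(BJ)/def2-SVP. Charges are IAO charges and bond orders are Wiberg bond orders in the IAO basis.

Our eyes go to the two pairs of atoms that have to bind, C3 with C8 and O9 with C5. 26% of the way along the stretch of the path in which the bonds change, the electronic energy at B3LYP-D3(BJ)/def2-SVP in the gas phase lies 20.6 kcal/mol above the complex of the two partners; C3-C8 measures 2.38 Å (bond order 0.17), O9-C5 measures 2.37 Å (0.11).

Where does the transition state lie? The transition state comes at 52% of the stretch of the path in which the bonds change.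

How far have the two forming bonds come there? The two forming bonds have made 45% of their change in bond order at the transition state, on average: by that measure (under 40% early, over 60% late) it is central; where it lies on the way, in per cent of the stretch, is another measure.

How high is that saddle point? The climb comes out as a 28.0 kcal/mol barrier in electronic energy above the complex of the two partners at B3LYP-D3(BJ)/def2-SVP in the gas phase, with a 32.2 kcal/mol barrier in electronic energy above the complex of the two partners at ωB97M-V/def2-TZVP//B3LYP-D3(BJ)/def2-SVP in the gas phase right beside it.

The path has a single stage.

On the product side of the saddle point we stay with the same pairs, C3 with C8 and O9 with C5. 77% of the way along the stretch of the path in which the bonds change, the electronic energy at B3LYP-D3(BJ)/def2-SVP in the gas phase lies 19.9 kcal/mol above the complex of the two partners; C3-C8 measures 1.71 Å (bond order 0.82), O9-C5 measures 1.88 Å (0.61). The point at 77% of that stretch is not the path's end: its energy stands 20.0 kcal/mol above the minimum at the product end of the path. The calculation gives a reaction energy of -0.1 kcal/mol in electronic energy between the minima at the two ends of the path at B3LYP-D3(BJ)/def2-SVP in the gas phase.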